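`C[O:1][C@H:8](C)[C@@:6](C)(N)[CH:4](C)C`

A methoxy group sits on C8 and an isopropyl group, joined through C4, sits on the adjacent carbon C6 in the step `C[O:1][C@H:8](C)[C@@:6](C)(N)[CH:4](C)C>>C[O:1][C@@:6](C)(N)[C@H:8](C)[CH:4](C)C`. A carbon-carbon bond forms, a carbon-oxygen bond forms, a carbon-carbon bond breaks and a carbon-oxygen bond breaks: this step and the other members of its class, steps that start from one molecule, taken from two public data sets and computed anew, share this pattern of bonds. The class takes in which changing bonds share an atom and leaves out all else in a structure; in size the members go up to 10 non-hydrogen atoms. The reactant is an open-chain saturated molecule, neutral as drawn, with no ring and no multiple bond. C8 is a stereocentre that carries one hydrogen, a methyl group, the ether oxygen O1 and C6. O1 bears a methyl group as its second substituent. C6 is a stereocentre with no hydrogen: it carries a methyl group, a primary amino group, C8 and C4. C4 is the methine carbon of the isopropyl group, with one hydrogen and two methyl groups. The C6-C4 bond breaks and the C8-O1 bond breaks; the C8-C4 bond forms and the C6-O1 bond forms. The methoxy group and the isopropyl group exchange places across C6 and C8, each of the two groups passing to the neighbouring carbon. At the saddle point the reacting atoms C4, C6, C8 and O1 form a ring of four atoms. The product is new in two bonds: C6 now bears O1 beside the amino group and the methyl group, a carbon with oxygen and nitrogen on it, and C8 now bears C4 beside its hydrogen and methyl group. Gas phase, electronic energies, barriers from the minimum at the reactant end of the path; the geometries come from B3LYP-D3(BJ)/def2-SVP. This step's barrier is 81.8 kcal/mol at B3LYP-D3(BJ)/def2-SVP and 89.7 kcal/mol at ωB97M-V/def2-TZVP: it moves by +7.9 kcal/mol. Among the 95 steps of its class computed alike the median move is +4.9 kcal/mol; between +1.5 kcal/mol and +8.1 kcal/mol lie eight of ten: this step lies inside that span. A next step of this class computed alike: its barrier at B3LYP-D3(BJ)/def2-SVP plus the class's median, give or take 3.4 kcal/mol, is what to expect at ωB97M-V/def2-TZVP: it held in eight of ten or more of these steps. This step's own barriers, 81.8 kcal/mol at B3LYP-D3(BJ)/def2-SVP and 89.7 kcal/mol at ωB97M-V/def2-TZVP, differ by 7.9 kcal/mol; the class's median added gives a sum of 86.7 kcal/mol, 3.0 kcal/mol away: within the allowance. This step is one of the 95 steps counted.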